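Working from `CC(N)C1(N)C[C:2]1=[O:7].[H][H]>>CC(N)C1(N)C[CH:2]1[OH:7]`, the bonds to make are C2-Ha and O7-Hb, the bond to break is Hb-Ha, and C2-O7 drops to a single bond. Sorted by what happens to the bonds, this step stands with steps that start from two molecules, from a public data set, recomputed alike, in which likewise a carbon-hydrogen bond forms, a hydrogen-oxygen bond forms, a hydrogen-hydrogen bond breaks and a carbon-oxygen double bond becomes a single bond. The sorting looks at the changing bonds and at which of them share an atom, at nothing beyond in the molecules; the members hold up to 9 non-hydrogen atoms. Now my own reading of the drawing. The first molecule is a cyclopropanone: a three-membered carbon ring with the ketone carbon C2 as one of its members. O7 is the carbonyl oxygen and is bonded to C2 alone. C2 carries no hydrogen as drawn, and neither does O7. The ring neighbours of C2 are a methylene carbon and a quaternary carbon. That quaternary carbon bears an amino group and a side carbon, and the side carbon bears a second amino group and a methyl group. The nitrogen on the quaternary carbon stands two bonds from C2, the nitrogen on the side carbon three bonds. The second molecule is molecular hydrogen, Ha and Hb bonded only to each other. At the saddle point the reacting atoms C2, O7, Hb and Ha form a ring of four atoms. New in the product, a cyclopropanol: C2 now bears Ha, and O7 is a hydroxyl oxygen bearing Hb. Gas phase, electronic energies, barriers from the separated molecules; the geometries come from B3LYP-D3(BJ)/def2-SVP. The barrier of this step: 61.2 kcal/mol at B3LYP-D3(BJ)/def2-SVP; 63.3 kcal/mol at ωB97M-V/def2-TZVP; the move, +2.1 kcal/mol. For that change the class's median is +2.1 kcal/mol over 44 steps computed alike; eight of ten lie between +0.9 kcal/mol and +3.1 kcal/mol; this step lies inside that span. In eight of ten or more of these steps the class's median, added to the barrier at B3LYP-D3(BJ)/def2-SVP, gave the barrier at ωB97M-V/def2-TZVP to within 1.2 kcal/mol: on a next step of the class computed alike allow for that much. For this step the sum of 61.2 kcal/mol and the median is 63.3 kcal/mol; the barrier at ωB97M-V/def2-TZVP is 63.3 kcal/mol, 0.0 kcal/mol away, within the allowance; without the median the distance is 2.1 kcal/mol. The 44 steps counted include this step.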